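Study notes, sulfine step. Start with the drawing. The sulfine `CC(C)/[CH:9]=[S+:2]/[O-:7]` has an isopropyl group and a hydrogen on C9, and S2 stands between C9 and O7, with the formal plus on S2 and the formal minus on O7. The alkene `Fc1c(F)c(F)c([CH:5]=[CH2:3])c(F)c1F` has a pentafluorophenyl ring on C5, and C3 is a bare methylene end. The product `CC(C)[C@H:9]1[S:2][O:7][C@@H:5](c2c(F)c(F)c(F)c(F)c2F)[CH2:3]1` holds a ring of five atoms, C9, S2, O7, C5 and C3, with the isopropyl group on C9 and the fluorinated ring on C5. So C9-C3 and O7-C5 are new bonds, C9-S2 drops to a single bond and C3-C5 drops to a single bond.

As drawn, from left to right, this step is a 1,3-dipolar cycloaddition of a sulfine (a thiocarbonyl oxide) to an alkene.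

The forecaster reasoned that the pentafluorophenyl ring would pull down the energy of the alkene's empty orbital. The main interaction should then run from the filled orbital of the sulfine into that empty orbital, and this should ease the climb. The forecaster thought the sulfine a sluggish partner otherwise. It expected the isopropyl group on C9 to add some cost. On the overall energy the forecaster reasoned that a weak carbon-sulfur pi bond would be traded for two strong new single bonds. It expected the weak oxygen-sulfur single bond and the lost conjugation between vinyl group and ring to take some of that back. The step should still end clearly downhill.

Now the barrier itself. For everything below, energies are given in electronic energy at ωB97M-V/def2-TZVP//B3LYP-D3(BJ)/def2-SVP in the gas phase, unless something else is named, and a barrier is counted from the separated molecules. In the calculation the transition state is endo. The calculation gives this saddle point a 16.4 kcal/mol barrier in electronic energy above the separated molecules at ωB97M-V/def2-TZVP//B3LYP-D3(BJ)/def2-SVP in the gas phase. The blind forecast of 15.0 kcal/mol for the barrier in electronic energy above the separated molecules at ωB97M-V/def2-TZVP//B3LYP-D3(BJ)/def2-SVP in the gas phase came out 1.4 kcal/mol too low, which counts as a hit.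

Next question: where the count starts. The same saddle point also has a 22.7 kcal/mol barrier in electronic energy above the complex of the two partners at ωB97M-V/def2-TZVP//B3LYP-D3(BJ)/def2-SVP in the gas phase. Counted from the complex of the two partners the barrier in electronic energy at B3LYP-D3(BJ)/def2-SVP in the gas phase is 10.9 kcal/mol higher than counted from the separated molecules. The depth of the complex is no sharp number here: in a double-zeta basis close partners borrow each other's basis functions, and that lowers both the complex and the transition state by a few kcal/mol against the separated molecules.

Next the method, with the structures left alone. How high does the same saddle point come out at the other levels? With the saddle point and the minima on both sides kept as optimised at B3LYP-D3(BJ)/def2-SVP, the barrier in electronic energy above the separated molecules in the gas phase comes to 3.8 kcal/mol at B3LYP-D3(BJ)/def2-SVP, 15.4 kcal/mol at B3LYP/6-31G(d), 3.8 kcal/mol at PBE0-D3(BJ)/def2-SVP, 19.1 kcal/mol at ωB97X-D/def2-TZVP and 16.4 kcal/mol at ωB97M-V/def2-TZVP. Going through them one at a time, in electronic energy in the gas phase, the change from B3LYP-D3(BJ)/def2-SVP to B3LYP/6-31G(d)//B3LYP-D3(BJ)/def2-SVP raises the barrier, counted from the separated molecules, by 11.5 kcal/mol. Next, in electronic energy in the gas phase, the change from B3LYP-D3(BJ)/def2-SVP to PBE0-D3(BJ)/def2-SVP//B3LYP-D3(BJ)/def2-SVP moves the barrier, counted from the separated molecules, by 0.0 kcal/mol, which counts as about the same. Last of the three, in electronic energy in the gas phase, the change from B3LYP-D3(BJ)/def2-SVP to ωB97X-D/def2-TZVP//B3LYP-D3(BJ)/def2-SVP raises the barrier, counted from the separated molecules, by 15.3 kcal/mol.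

Now where the step leads. The step ends with a -34.9 kcal/mol reaction energy in electronic energy between the separate, relaxed molecules of the two sides at ωB97M-V/def2-TZVP//B3LYP-D3(BJ)/def2-SVP in the gas phase. The blind forecast of -30.0 kcal/mol for the reaction energy in electronic energy between the separate, relaxed molecules of the two sides at ωB97M-V/def2-TZVP//B3LYP-D3(BJ)/def2-SVP in the gas phase came out 4.9 kcal/mol too high. The path itself shows a -24.9 kcal/mol reaction energy in electronic energy between the minima at the two ends of the path at ωB97M-V/def2-TZVP//B3LYP-D3(BJ)/def2-SVP in the gas phase. The same path comes with a -28.7 kcal/mol reaction energy in electronic energy between the minima at the two ends of the path at B3LYP-D3(BJ)/def2-SVP in the gas phase.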